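We start with the groups as drawn: `O=[N+]([O-])c1ccc([C:7]2=[CH:6][C@H:3]3[O:5][C:8](=O)[C@:11]2(C(F)(F)F)[CH:4]=[CH:9]3)cc1>>O=[C:8]=[O:5].O=[N+]([O-])c1ccc(-[c:7]2[c:11](C(F)(F)F)[cH:4][cH:9][cH:3][cH:6]2)cc1`. C11 carries the trifluoromethyl group and is bonded to the carbonyl carbon C8. Its neighbour C7 carries the nitrophenyl group. At the other bridgehead, C3 holds the ring oxygen O5 and one hydrogen. Between them, the lactone bridge of O5 and C8 spans the carbon ring, which also holds the double bonds C7-C6 and C4-C9.

The step drawn here, read from left to right, is a retro-Diels-Alder loss of carbon dioxide from the bicyclic adduct of a 2-pyrone and an alkyne.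

We can follow the atoms on the board. C11-C8 and C3-O5 break, O5 and C8 leave as carbon dioxide, and the carbons C3, C4, C6, C7, C9 and C11 make up a benzene ring.

What should this cost, and what should it pay? The forecaster reasoned that a bicyclic lactone with two isolated double bonds would give way to a benzene ring and carbon dioxide. It expected the reaction energy to be strongly negative. The forecaster thought that the new ring would already be felt at the saddle point. The forecaster argued that the trifluoromethyl group on C11 would weaken C11-C8. It reasoned that the nitrophenyl group on C7 would conjugate with the growing ring.

Now we need a convention for our energies. Energies are given in electronic energy at ωB97M-V/def2-TZVP//B3LYP-D3(BJ)/def2-SVP in the gas phase, unless something else is named, and a barrier is counted from the reactant at its lowest located minimum.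

How high is the climb? The calculation finds a barrier of 19.2 kcal/mol in electronic energy above the reactant at its lowest located minimum at ωB97M-V/def2-TZVP//B3LYP-D3(BJ)/def2-SVP in the gas phase. The blind forecast of 27.0 kcal/mol for the barrier in electronic energy above the reactant at its lowest located minimum at ωB97M-V/def2-TZVP//B3LYP-D3(BJ)/def2-SVP in the gas phase was 7.8 kcal/mol too high.

We now move away from the bare electronic energy, one term at a time. Zero-point energy brings us to a barrier of 17.6 kcal/mol in electronic energy with zero-point energy above the reactant at its lowest located minimum at ωB97M-V/def2-TZVP//B3LYP-D3(BJ)/def2-SVP in the gas phase. The enthalpy of activation is the enthalpy of the saddle point minus that of the reactant, with zero-point and thermal energy included. For this step we write down a barrier of 17.7 kcal/mol in enthalpy above the reactant at its lowest located minimum at ωB97M-V/def2-TZVP//B3LYP-D3(BJ)/def2-SVP in the gas phase. The free energy comes in as a barrier of 17.8 kcal/mol in free energy (harmonic, 1 M) above the reactant at its lowest located minimum at ωB97M-V/def2-TZVP//B3LYP-D3(BJ)/def2-SVP in the gas phase. With the low modes after Grimme, we have a barrier of 17.6 kcal/mol in free energy (low modes after Grimme, 1 M) above the reactant at its lowest located minimum at ωB97M-V/def2-TZVP//B3LYP-D3(BJ)/def2-SVP in the gas phase.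

Next we keep the geometries and change the method. With the saddle point and the minima on both sides kept as optimised at B3LYP-D3(BJ)/def2-SVP, the barrier in electronic energy above the reactant at its lowest located minimum in the gas phase comes to 14.1 kcal/mol at B3LYP-D3(BJ)/def2-SVP, 13.8 kcal/mol at B3LYP/6-31G(d), 17.7 kcal/mol at ωB97X-D/6-311+G(d,p), 19.5 kcal/mol at ωB97X-D/def2-SVP and 19.2 kcal/mol at ωB97M-V/def2-TZVP.

The continuum solvents come last. For acetonitrile, going from the gas phase to the SMD (solvation model based on density) continuum model of acetonitrile at B3LYP-D3(BJ)/def2-SVP, in electronic energy, moves the barrier, counted from the reactant at its lowest located minimum, by 0.6 kcal/mol, which counts as about the same. For toluene, going from the gas phase to the SMD (solvation model based on density) continuum model of toluene at B3LYP-D3(BJ)/def2-SVP, in electronic energy, moves the barrier, counted from the reactant at its lowest located minimum, by 0.3 kcal/mol, which counts as about the same.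

Where does the step lead? We write down a reaction energy in electronic energy between the minima at the two ends of the path at ωB97M-V/def2-TZVP//B3LYP-D3(BJ)/def2-SVP in the gas phase that comes to -50.5 kcal/mol. The blind forecast of -45.0 kcal/mol for the reaction energy in electronic energy between the separate, relaxed molecules of the two sides at ωB97M-V/def2-TZVP//B3LYP-D3(BJ)/def2-SVP in the gas phase was 1.8 kcal/mol too high, which counts as a hit.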